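The forecaster thought at once that this pairing was a poor match: `CN(C)C(=O)[C:2]([CH:5]=[CH2:3])=[CH2:1].FC[CH:7]=[O:9]>>CN(C)C(=O)[C:2]1=[CH:5][CH2:3][O:9][C@H:7](CF)[CH2:1]1`.

The step drawn here, read from left to right, is a hetero-Diels-Alder reaction of a diene with a heterodienophile.

Partner A is `[CH2:3]=[CH:5][C:2](=[CH2:1])C(=O)N(C)C`, which bears C1, C2, C3 and C5, and partner B is `[O:9]=[CH:7]CF`, which bears C7 and O9.

Reading the drawing, C1 ends up joined to C7 and C3 ends up joined to O9, so a six-membered ring closes with O9 in it. C1-C7 and C3-O9 are the two new bonds. C2-C5 rises to a double bond, and C1-C2, C5-C3 and C7-O9 each drop to a single bond. The dimethylamide group stands on C2, and the fluoromethyl group stands on C7.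

The forecaster reasoned that the dimethylamide group would pull electron density out of the diene. That diene was expected to be less nucleophilic than a plain one. The fluorine one carbon away from the carbonyl should make the aldehyde more electrophilic. The forecaster judged a strong, polar carbon-oxygen double bond to be a reluctant partner all the same. The forecaster judged the free-energy barrier from these points and from the cost of bringing two molecules together with no Lewis acid.

The forecaster reasoned that C7 would be the electrophilic end of the carbonyl. C1-C7 should then be the shorter forming bond at the transition state, and C3-O9 should be the longer one. The amide on C2 was expected to sharpen that difference, on the mistaken view that it would help C1 deliver density toward C7, when this acceptor in fact draws density away from C1. The forecaster concluded from its barrier and its two shortened bonds that the transition state would be central along the path.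

Now to the molecules themselves. The calculation locates a saddle point with a single imaginary frequency of 558i cm-1, and the path has a single stage. The reacting atoms form a ring of six atoms there, on an endo path.

How much does it cost to reach that point? Here the level is ωB97M-V/def2-TZVP//B3LYP-D3(BJ)/def2-SVP in the gas phase, energies are told in free energy (harmonic, 1 atm) and a barrier is measured from the separated molecules, save where something else is named.

Pulling the two partners into shape and letting them interact comes to this: the 24.3 kcal/mol of electronic energy to distort partner A, the 13.2 kcal/mol of electronic energy to distort partner B and the electronic interaction energy of -25.3 kcal/mol between them add up to the barrier of 12.2 kcal/mol in electronic energy above the separated molecules at B3LYP-D3(BJ)/def2-SVP in the gas phase. On the split of the distortion bill, the electronic distortion energy of partner A at B3LYP-D3(BJ)/def2-SVP in the gas phase, 24.3 kcal/mol, is larger than that of partner B, 13.2 kcal/mol. On the orbital side, the gap from the HOMO of partner A to the LUMO of partner B at B3LYP-D3(BJ)/def2-SVP, 5.3 eV, is smaller than the gap from the HOMO of partner B to the LUMO of partner A at B3LYP-D3(BJ)/def2-SVP, 6.2 eV.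

For the whole climb the calculation gives a 36.7 kcal/mol barrier at ωB97M-V/def2-TZVP//B3LYP-D3(BJ)/def2-SVP in the gas phase, in free energy (harmonic, 1 atm), above the separated molecules. The blind forecast of 34.0 kcal/mol for the barrier in free energy (harmonic, 1 atm) above the separated molecules at ωB97M-V/def2-TZVP//B3LYP-D3(BJ)/def2-SVP in the gas phase was 2.7 kcal/mol too low.

The two sides of the drawn step are separated by a reaction energy of -10.2 kcal/mol at ωB97M-V/def2-TZVP//B3LYP-D3(BJ)/def2-SVP in the gas phase, in free energy (harmonic, 1 atm), between the separate, relaxed molecules of the two sides.

Next, the geometry of the saddle point. The optimised structure has a C1-C7 distance of 2.02 Å at the transition state. The forecast of 2.10 Å for C1-C7 was 0.08 Å too long, which counts as a hit.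

The new carbon-oxygen bond appears there as a C3-O9 distance of 2.05 Å. The forecast of 2.35 Å for C3-O9 was 0.30 Å too long.

At the far end of the path the ring holds a C1-C7 distance of 1.53 Å at the product end of the path and a C3-O9 distance of 1.41 Å.

How far have the bonds come at the saddle point? The bond orders are of Wiberg's kind, in the IAO basis and the charges are IAO charges, at B3LYP-D3(BJ)/def2-SVP.

In these terms the structure shows C1-C7 with a bond order of 0.47 at the transition state and C3-O9 with a bond order of 0.35. Around the old framework the same point has C2-C5 with a bond order of 1.37, C1-C2 with a bond order of 1.38 and C5-C3 with a bond order of 1.50, and the carbonyl appears as C7-O9 with a bond order of 1.44.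

C1-C7 has made 47% of its change in bond order, and C3-O9 has made 35% of its change in bond order. The two forming bonds have made 41% of their change in bond order on average. The calculation assigns the step a synchronicity of 0.86 at the transition state.

C1-C7 makes up 65% of the stretching of the two forming bonds in the imaginary mode, and C3-O9 makes up 35% of the stretching of the two forming bonds in the imaginary mode.

As for where the saddle point sits along the path, the blind forecast that the transition state would be central holds: the saddle point is central.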